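For the step `C1CC[S:5]C1.CC[C@H:4](C)[Br:6]>>CC[C@@H:4](C)[S+:5]1CCCC1.[Br-:6]`, how high is the barrier, how long are the two changing bonds at the transition state, and what does that transition state look like?

The forecaster's first thought was that the ring sulfur would attack C4 from the side opposite Br6. As drawn, from left to right, this step is a bimolecular alkylation of a sulfide by an alkyl halide to a sulfonium salt. Partner A is `C1CC[S:5]C1`, which bears S5, and partner B is `CC[C@H:4](C)[Br:6]`, which bears C4 and Br6. The sulfur is a member of a five-membered ring, and C4 bears a methyl group, an ethyl group and Br6.

The forecaster reasoned that the methyl and ethyl groups on C4 would raise the barrier compared with a primary substrate. The forecaster judged the sulfur of partner A a soft and polarizable nucleophile well matched to the carbon-bromine electrophile. Bromide should be a good leaving group, and the ring should hold its two alkyl arms back from the sulfur lone pair. The forecaster concluded that the barrier above the complex would be typical of a neutral sulfur nucleophile on a secondary bromide in a polar medium. The forecaster argued that two neutral partners would create charge separation and that the continuum would stabilize the transition state and the ion-pair product. The forecaster inferred that a step roughly thermoneutral to modestly exothermic would have a central transition state. The forecaster expected S5-C4 and C4-Br6 to be stretched beyond normal single bonds at the transition state. The forecaster reasoned that the diffuse sulfur lone pair and the breaking of C4-Br6 would leave S5-C4 slightly shorter than C4-Br6.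

The calculation locates a saddle point with a single imaginary frequency of 274i cm-1. The path runs between C4-Br6 measuring 2.03 Å at the reactant end of the path and S5-C4 measuring 1.87 Å at the product end of the path. The optimised transition state has S5-C4 measuring 2.73 Å at the transition state; the forecast of 2.35 Å for S5-C4 came out 0.38 Å too short. For the other bond, the same structure has C4-Br6 measuring 2.71 Å; the forecast of 2.45 Å for C4-Br6 came out 0.26 Å too short.

Next comes the look of this structure. The charges are IAO charges and the bond orders are of Wiberg's kind, in the IAO basis, at B3LYP-D3(BJ)/ma-def2-SVP (with p functions on hydrogen). The transition state carries an S5-C4 bond order of 0.27 at the transition state and a C4-Br6 bond order of 0.34. S5-C4 has covered 28% of the way to its product bond order, while C4-Br6 has covered 63% of the way to its product bond order. The two forming and breaking bonds have made 46% of their change in bond order on average, and the blind forecast that the transition state would be central holds: this is a central transition state. Along the path S5-C4 lags behind C4-Br6. On Br6 the calculation has -0.19 e on Br6 at the reactant end of the path and -0.72 e on Br6 at the transition state. Partner A has given up 0.22 e of charge at the transition state.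

The energies remain. What follows is free energy (harmonic, 1 atm) at ωB97M-V/def2-TZVP on geometries from B3LYP-D3(BJ)/ma-def2-SVP (with p functions on hydrogen) in a conductor-like polarizable continuum model of acetonitrile wherever nothing else is named, with each barrier counted from the complex of the two partners; the geometries were optimised in that medium too. For the whole step the calculation arrives at a reaction energy of -5.0 kcal/mol in free energy (harmonic, 1 atm) between the minima at the two ends of the path at ωB97M-V/def2-TZVP//B3LYP-D3(BJ)/ma-def2-SVP (with p functions on hydrogen) in a conductor-like polarizable continuum model of acetonitrile. The height of the climb is the last question. The barrier in free energy (harmonic, 1 atm) above the complex of the two partners in a conductor-like polarizable continuum model of acetonitrile, always with the saddle point and the minima on both sides as optimised at B3LYP-D3(BJ)/ma-def2-SVP (with p functions on hydrogen), comes to 16.3 kcal/mol at B3LYP-D3(BJ)/ma-def2-SVP (with p functions on hydrogen), 22.4 kcal/mol at M06-2X/def2-TZVP, 20.6 kcal/mol at PBE0-D3(BJ)/def2-TZVP, 22.8 kcal/mol at ωB97X-D/def2-TZVP and 22.5 kcal/mol at ωB97M-V/def2-TZVP. The blind forecast of 23.0 kcal/mol for the barrier in free energy (harmonic, 1 atm) above the complex of the two partners at ωB97M-V/def2-TZVP//B3LYP-D3(BJ)/ma-def2-SVP (with p functions on hydrogen) in a conductor-like polarizable continuum model of acetonitrile came out 0.5 kcal/mol too high, which counts as a hit.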